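What lay before the forecaster was the pair of drawn structures, the list of bonds that change, and the statement that the reacting atoms close a ring of six atoms at an endo, s-cis transition state. No energy, no length and no bond order from the calculation was available to it. To fix the names, partner A is `[CH2:8]=[CH:7][C:9](=[CH2:1])C(F)(F)F`, which bears C1, C7, C8 and C9, and partner B is `[CH2:2]=[CH:4]C(=O)OC`, which bears C2 and C4. The whole step, with its labels, is `FC(F)(F)[C:9]([CH:7]=[CH2:8])=[CH2:1].COC(=O)[CH:4]=[CH2:2]>>COC(=O)[C@@H:4]1[CH2:1][C:9](C(F)(F)F)=[CH:7][CH2:8][CH2:2]1`. As drawn, the trifluoromethyl group stands on C9 and the ester group on C4. The new bonds are C8-C2 and C1-C4. C8-C7 drops to a single bond, C9-C1 drops to a single bond, C2-C4 drops to a single bond, and C7-C9 rises to a double bond. The product is a cyclohexene that carries both groups.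

The forecaster reasoned that the trifluoromethyl group draws electron density out of the four-carbon partner and that the ester group does the same to the two-carbon partner. It reasoned that two partners depleted in this way would give each other only a weakened stabilising interaction, so the barrier was expected to lie above that of the parent case without the fluorinated group. On the geometry, the forecaster argued that C4 carries the ester group and would be the poorer bonding partner. It thought that C1, as the neighbour of the carbon with the trifluoromethyl group, would be a reluctant terminus as well. The contact between these two atoms should therefore be the longer one at the saddle point, while the contact between the two unsubstituted ends should be the shorter one. With one contact tight and the other open, and with a barrier thought to push the structure toward the product side, the forecaster concluded that the transition state would be central.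

The geometry comes before the energy. The optimised saddle point has a single imaginary frequency of 450i cm-1, and the path runs in one stage. In that structure the junction of the unsubstituted ends appears as C8-C2 measuring 2.17 Å at the transition state. The forecast of 2.15 Å for C8-C2 came out 0.02 Å too short, which counts as a hit. The other junction, at the carbon with the ester group, is found as C1-C4 measuring 2.39 Å. For this distance, the forecast of 2.52 Å for C1-C4 came out 0.13 Å too long, which counts as a hit.

How far the electrons have moved is a separate question from the distances, and it needs a definition: by bond order is meant the Wiberg bond order in the IAO basis, by charge the IAO charge, at B3LYP-D3(BJ)/def2-SVP. On that scale C8-C2 has made 38% of its change in bond order at the transition state, and C1-C4 has made 27% of its change in bond order. The two values combine as follows: on average the two forming bonds stand at 33% of their change in bond order. Concerning the place of the saddle point along the path, the blind forecast that the transition state would be central does not hold: the saddle point is early. The exchange of charge between the two molecules can be read at the same point, where partner A has given up 0.05 e of charge at the transition state.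

The height of the barrier remains, and it depends on the method. A convention is needed for the energies: the level is ωB97M-V/def2-TZVP//B3LYP-D3(BJ)/def2-SVP in the gas phase and the energies are given in electronic energy with zero-point energy, unless something else is named; a barrier is counted from the separated molecules. The spread among the methods is as follows: on the geometries optimised at B3LYP-D3(BJ)/def2-SVP, the saddle point's and those of the minima on both sides, the barrier in electronic energy with zero-point energy above the separated molecules in the gas phase comes to 8.9 kcal/mol at B3LYP-D3(BJ)/def2-SVP, 13.9 kcal/mol at B3LYP-D3(BJ)/def2-TZVP, 11.2 kcal/mol at PBE0-D3(BJ)/def2-TZVP, 13.5 kcal/mol at ωB97X-D/def2-SVP and 16.3 kcal/mol at ωB97M-V/def2-TZVP. The medium was also varied, and going from the gas phase to a conductor-like polarizable continuum model of acetonitrile at B3LYP-D3(BJ)/def2-SVP, in electronic energy, moves the barrier, counted from the separated molecules, by 0.1 kcal/mol, which counts as about the same. The reference value is a barrier in electronic energy with zero-point energy above the separated molecules at ωB97M-V/def2-TZVP//B3LYP-D3(BJ)/def2-SVP in the gas phase that comes to 16.3 kcal/mol. Against it, the blind forecast of 23.0 kcal/mol for the barrier in electronic energy with zero-point energy above the separated molecules at ωB97M-V/def2-TZVP//B3LYP-D3(BJ)/def2-SVP in the gas phase came out 6.7 kcal/mol too high.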